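`N[C:5](=O)[O:1][CH2:4]O`

What happens to the atoms in this step, and what do I allow for when its barrier comes from two different calculations?

Let us begin with the drawing, where C5 bears an amino group and a carbonyl oxygen, and C4 bears a hydroxyl group, H4 and one further hydrogen: `N[C:5](=O)[O:1][CH2:4]O>>O[CH:4]=[O:1].N[CH:5]=O`. A carbon-hydrogen bond forms, a carbon-hydrogen bond breaks, a carbon-oxygen bond breaks and a carbon-oxygen single bond becomes a double bond: this pattern the step shares with the other members of its class, steps that start from one molecule, all from two public data sets, all recomputed alike. For the class it counts which bonds change and which of them share an atom, nothing else in the molecule; no member has more than 9 non-hydrogen atoms.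

The reactant is hydroxymethyl carbamate, a single molecule in which O1 links the carbamate carbon C5 to the hydroxymethyl carbon C4. Across that link, H4 leaves C4 and lands on C5: C4-H4 breaks and C5-H4 forms. In the same step C5-O1 breaks and C4-O1 rises to a double bond. At the saddle point the reacting atoms C4, H4, C5 and O1 form a ring of four atoms. Two molecules come out of the one: formic acid, where C4 now bears a double bond to O1, and formamide, where C5 now bears the former H4 in the place that O1 held.

Counted from the minimum at the reactant end of the path: electronic energies, gas phase, geometries from B3LYP-D3(BJ)/def2-SVP throughout. This step's barrier reads 83.0 kcal/mol at M06-2X/def2-TZVP and 80.4 kcal/mol at ωB97M-V/def2-TZVP, a move by -2.6 kcal/mol. Its class, 64 steps computed alike, has a median of -2.3 kcal/mol for that change, with eight of ten from -2.9 kcal/mol to -1.5 kcal/mol: this step lies inside that span. For a next step of this class computed alike, add the class's median to its barrier at M06-2X/def2-TZVP and allow 0.8 kcal/mol either way for the barrier at ωB97M-V/def2-TZVP: of the steps counted, eight of ten or more bear that out. Taken as it is, this step's barrier at M06-2X/def2-TZVP misses the one at ωB97M-V/def2-TZVP by 2.6 kcal/mol; with the median added it reads 80.7 kcal/mol and misses by 0.3 kcal/mol: within the allowance. The 64 steps counted include this step.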